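In `[CH2:2]=[O+:4][O-:3].O=C1CC[CH:5]=[C:8]1Br>>O=C1CC[C@@H:5]2[O:3][O:4][CH2:2][C@:8]12Br`, the alkene carbon C8 bears a bromine atom and stands next to the ring carbonyl group, while the alkene carbon C5 bears one hydrogen atom. The step drawn here, read from left to right, is a 1,3-dipolar cycloaddition of a carbonyl oxide to an alkene. The carbonyl oxide `[CH2:2]=[O+:4][O-:3]` is a chain of three atoms: the methylene end C2 is doubly bonded to the central oxygen O4, which carries the formal positive charge, and the terminal oxygen O3 carries the formal negative charge. The alkene `O=C1CC[CH:5]=[C:8]1Br` is a cyclopentenone, a ketone whose five-membered ring holds the carbon-carbon double bond. The right side has one molecule, `O=C1CC[C@@H:5]2[O:3][O:4][CH2:2][C@:8]12Br`, a bicyclic peroxide in which a new five-membered ring with two adjacent oxygen atoms shares an edge with the ketone ring. Two bonds form: C2-C8 joins the methylene carbon to the bromine-bearing carbon, and O3-C5 joins the terminal oxygen to the other alkene carbon. C2-O4 drops to a single bond, and C8-C5 drops to a single bond. The formal charges on O3 and O4 are gone on the product side, where C5 and C8 are drawn as stereocentres. Everything here is at B3LYP-D3(BJ)/def2-SVP in the gas phase, the geometries and harmonic frequencies too; both reaction energies are differences between the separate, relaxed molecules of the two sides, product side less reactant side; in this class two molecules become one; each species counts as an ideal gas at 1 atm, 298.15 K. The electronic reaction energy of this step, -63.7 kcal/mol, becomes -45.4 kcal/mol in free energy: the correction amounts to +18.3 kcal/mol. +14.7 kcal/mol is the entropy term by itself: two freely moving molecules have become one, which trades translation and rotation for vibration; zero-point energy and thermal enthalpy make up the other +3.6 kcal/mol of the correction. Whatever the class, over 22,021 computed steps in which two molecules become one, the largest with 28 non-hydrogen atoms, the median correction is +18.1 kcal/mol, four in five from +16.1 kcal/mol to +19.7 kcal/mol; without a class to go by, the estimate is the electronic reaction energy plus 18.1 kcal/mol, give or take 2.0 kcal/mol. The margin is too narrow for some kinds of joining, though, whose correction is only about 15 kcal/mol. The 241 steps counted for this class have their median correction at +17.9 kcal/mol, and four in five of the corrections lie between +17.2 kcal/mol and +18.6 kcal/mol; the step told here stands inside that range. The class's rule gives a further step's reaction energy in free energy as its electronic reaction energy plus 17.9 kcal/mol, give or take 0.7 kcal/mol, as far as that range reaches from the median; such a margin covers the correction alone and says nothing of how accurate either reaction energy is. Worked on this step, the rule by the count of molecules gives -45.6 kcal/mol; computed: -45.4 kcal/mol; 0.2 kcal/mol apart, inside the count's margin of 2.0 kcal/mol. The class's rule, worked likewise: -63.7 kcal/mol plus 17.9 kcal/mol gives -45.8 kcal/mol, 0.4 kcal/mol from the computed -45.4 kcal/mol, inside the class's margin of 0.7 kcal/mol; here the coarser rule comes nearer.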